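`[Ru:1]<-1(<-[CH2:7]=[CH:3]1CCn1c2ncnc(SCc3ccccc3)c2cn1)([Cl:2])(<-[P:6](C1CCCCC1)(C1CCCCC1)C1CCCCC1)([Cl:5])=[CH:4]C`

The organic partner is a terminal alkene, C3-C7, held side-on by Ru1; its saturated chain runs from C3 to a ring nitrogen of a pyrazolopyrimidine that carries a benzylsulfanyl group. The step is drawn as follows: `[Ru:1]<-1(<-[CH2:7]=[CH:3]1CCn1c2ncnc(SCc3ccccc3)c2cn1)([Cl:2])(<-[P:6](C1CCCCC1)(C1CCCCC1)C1CCCCC1)([Cl:5])=[CH:4]C>>[Ru:1]1(<-[P:6](C2CCCCC2)(C2CCCCC2)C2CCCCC2)([Cl:2])([Cl:5])[C@H:3](CCn2ncc3c2ncnc3SCc2ccccc2)[CH2:7][C@H:4]1C`

At the start Ru1 holds tricyclohexylphosphine and two chloride ligands. Beside these ligands stands an ethylidene group, joined to Ru1 by a double bond through C4, which also carries a methyl group. What happens here is a cycloaddition of a bound alkene to a ruthenium-carbon double bond. In the drawing C4-C7 forms; the side-on hold of the alkene gives way to a bond from C3 to Ru1. The end form contains a metallacyclobutane ring made of Ru1, C3, C7 and C4, with the heteroaryl chain on C3, the methyl group on C4, and stereocentres drawn at both carbons. The source of both geometries and energies is the neural network potential OrbMol v2; OrbMol v2 approximates ωB97M-V/def2-TZVPD, and a small network taught at that level on similar steps corrected both geometries and energies.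

Does the metal keep any hold on C7 once the ring has formed? The drawing leaves it out, but at the end C7 is in contact with Ru1. Ru1-C7 runs from 2.27 Å at the saddle to 2.20 Å after the step. How far has the new carbon-carbon bond formed at the saddle point? C4-C7 goes from 2.11 Å at the saddle to 1.59 Å after the step. What happens to the former alkene bond? C3-C7 passes from 1.36 Å before the step to 1.41 Å in the transition state and to 1.57 Å after the step. How do the links from the metal to the carbene carbon and to C3 respond? Ru1-C4 passes from 1.81 Å before the step to 1.85 Å in the transition structure and to 1.95 Å after the step. At the transition state Ru1-C3 is 2.14 Å, after the step 1.96 Å. What becomes of the chlorides and the phosphine? At the transition state the angle Cl5-Ru1-Cl2 comes to 177°; it is 175° before the step and 179° after the step. Before the step Ru1-P6 is 2.35 Å, at the saddle point 2.39 Å, after the step 2.39 Å. Which spin state applies along the path? The complex was treated as a singlet throughout.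

Counting starts at the starting form, with gas-phase electronic energy. The forward direction meets a 1.0 kcal/mol barrier. A single initial conformer stands behind the barrier. The same saddle point sets an activation barrier of 4.3 kcal/mol for the way back. The second minimum sits 3.3 kcal/mol below the first. Zero-point energy is left out of the electronic energies. One barrier of the step, forward or back, is near the error of the method.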